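Start with what the forecaster could see: the structures, the bonds that change, and what was asked of it. What could it not see? Any number from the calculation. You now get the same view: `Clc1ccccc1[C:3]#[N+:4][S-:9].CS[CH:7]=[CH2:6]>>CS[C@@H:7]1[S:9][N:4]=[C:3](c2ccccc2Cl)[CH2:6]1`.

As drawn, from left to right, this step is a 1,3-dipolar cycloaddition of a nitrile sulfide to an alkene.

Partner A is `[S-:9][N+:4]#[C:3]c1ccccc1Cl`, which bears C3, N4 and S9, and partner B is `[CH2:6]=[CH:7]SC`, which bears C6 and C7.

Read the labels with me. C3 carries the ortho-chlorophenyl group and is triply bonded to N4, and N4 is bonded to S9. N4 carries a formal positive charge and S9 a formal negative one. C7 bears the methylthio group and is doubly bonded to C6. Which bonds must form? C3-C6 forms and S9-C7 forms. C6-C7 drops to a single bond. C3-N4 is drawn triple on the left and double on the right. The product as drawn holds a five-membered ring.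

What would you reason from this alone? The forecaster reasoned that the methylthio group on C7 should make C6 the nucleophilic end of the alkene, and that C6 should reach for C3 as the electrophilic carbon of the dipole. It expected C3-C6 to be the tighter contact at the saddle point. It reasoned that sulfur is a large atom with long bonds, and it expected S9-C7 to stay the longer one. The forecaster guessed a length for each of these two contacts.

And the barrier? The forecaster judged the dipole to be a high-energy one with a small orbital gap to the alkene, so it expected a modest electronic climb. It expected the cost of bringing two molecules together to add to that in free energy. From those two parts the forecaster inferred a figure for the free-energy barrier.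

Where should the saddle point sit along the path? The forecaster concluded that the transition state would be early since one bond should still be long and the ring unclosed.

Turn now to the calculation. How long is the carbon-carbon contact at the saddle point? The optimised structure has C3-C6 at 2.17 Å at the transition state. The forecast of 2.15 Å for C3-C6 came out 0.02 Å too short, which counts as a hit. For scale, set beside it C3-C6 at 1.53 Å at the product end of the path.

And the contact at the sulfur end? Here the saddle point holds S9-C7 at 2.93 Å at the transition state. The forecast of 2.60 Å for S9-C7 came out 0.33 Å too short. For scale again, take S9-C7 at 1.86 Å at the product end of the path.

How do the bonds change along the path? Along the path the bonds change in one stage.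

How far have they come at the saddle point? To answer that you need a measure, and here bond orders are Wiberg bond orders in the IAO basis and charges are IAO charges, at B3LYP-D3(BJ)/def2-SVP. On the two new bonds you find a C3-C6 bond order of 0.33 at the transition state and an S9-C7 bond order of 0.20. On the two old bonds you find a C3-N4 bond order of 2.10 and a C6-C7 bond order of 1.59. Now express the new bonds as progress: C3-C6 has made 33% of its change in bond order, and S9-C7 has made 21% of its change in bond order. On average the two forming bonds stand at 27% of their change in bond order. The blind forecast that the transition state would be early holds: the saddle point is early.

Energies come next, and the convention is this: unless something else is named, an energy here is a free energy (harmonic, 1 atm) at ωB97M-V/def2-TZVP on geometries from B3LYP-D3(BJ)/def2-SVP in the gas phase, and a barrier is counted from the separated molecules.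

What does it cost to bring each partner into the geometry of the saddle point? The electronic distortion energy of partner A at B3LYP-D3(BJ)/def2-SVP in the gas phase, 14.5 kcal/mol, is larger than that of partner B, 4.4 kcal/mol. Against that cost stands an electronic interaction energy of -16.2 kcal/mol between the two distorted partners at the transition state at B3LYP-D3(BJ)/def2-SVP in the gas phase.

Where does the whole path end? The step carries a reaction energy of -33.4 kcal/mol in free energy (harmonic, 1 atm) between the separate, relaxed molecules of the two sides at ωB97M-V/def2-TZVP//B3LYP-D3(BJ)/def2-SVP in the gas phase.

So how high is the climb? The calculation gives a barrier in electronic energy above the separated molecules at B3LYP-D3(BJ)/def2-SVP in the gas phase that comes to 2.6 kcal/mol. Once the free energy is counted, the answer is a barrier in free energy (harmonic, 1 atm) above the separated molecules at ωB97M-V/def2-TZVP//B3LYP-D3(BJ)/def2-SVP in the gas phase that comes to 22.3 kcal/mol. The blind forecast of 18.0 kcal/mol for the barrier in free energy (harmonic, 1 atm) above the separated molecules at ωB97M-V/def2-TZVP//B3LYP-D3(BJ)/def2-SVP in the gas phase came out 4.3 kcal/mol too low.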